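Let us put the two reactants side by side and read them as drawn. The amino member is `C/[CH:3]=[C:9](/N)[C:8](=[O:7])[NH:2]C` and the methyl member is `C/[CH:3]=[C:9](/C)[C:8](=[O:7])[NH:2]C`. Each is an unsaturated secondary amide in which C3 is doubly bonded to C9, C9 is joined to the carbonyl carbon C8, and C8 carries O7 and the amide nitrogen N2. In the step, `C/[CH:3]=[C:9](/N)[C:8](=[O:7])[NH:2]C>>C[CH:3]([C:9](N)=[C:8]=[O:7])[NH:2]C` for the amino member, N2-C3 forms and N2-C8 breaks, and the four atoms N2, C3, C9 and C8 make up the ring of the transition state. The one group that we change sits on C9. C9 itself takes on no new partner and gives none up, but it stands between C3 and C8, next to both carbons that do.

What would we say from the drawing alone? The forecaster reasoned that a methyl group on C9 would neither hold the reactant down nor burden the ketene product. The forecaster thought that an amino group on C9 would be conjugated with the carbonyl group (a mistake, since its lone pair can delocalise into the C3-C9 double bond but not into the carbonyl) and would stabilise the reactant minimum. It reasoned that this supposed conjugation would be disturbed during the shift, and that a donor on the ketene carbon should be unfavourable. Both effects were expected to point the same way, toward a harder climb with the amino group.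

Before we write any energy on the board, a word on conventions: what follows is electronic energy at ωB97M-V/def2-TZVP on geometries from B3LYP-D3(BJ)/def2-SVP in the gas phase wherever nothing else is named, with each barrier counted from the minimum at the reactant end of the path. On the order of the two barriers: the blind forecast that the methyl member would have the lower barrier holds: the barrier in electronic energy above the minimum at the reactant end of the path at ωB97M-V/def2-TZVP//B3LYP-D3(BJ)/def2-SVP in the gas phase for the amino member, 66.4 kcal/mol, is higher than that for the methyl member, 59.9 kcal/mol. For the difference itself, the calculation gives that the barrier in electronic energy above the minimum at the reactant end of the path at ωB97M-V/def2-TZVP//B3LYP-D3(BJ)/def2-SVP in the gas phase of the amino member lies 6.5 kcal/mol above that of the methyl member. On its size: the blind forecast of 5.0 kcal/mol for the gap by which the methyl member would lie below the other, both barriers taken in electronic energy above the minimum at the reactant end of the path at ωB97M-V/def2-TZVP//B3LYP-D3(BJ)/def2-SVP in the gas phase, came out 1.5 kcal/mol too small, which counts as a hit.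

Now we look at each saddle point. The new bond reaches C3, one atom away from the changed group, and we ask about it at the start. According to the calculation, N2-C3 at the transition state of the methyl member, 1.97 Å, is longer than that bond at the transition state of the amino member, 1.93 Å. Within the amino member, N2-C8 at the transition state of the amino member, 1.54 Å, is shorter than N2-C3, 1.93 Å, and within the methyl member, N2-C8 at the transition state of the methyl member, 1.54 Å, is shorter than N2-C3, 1.97 Å. For what comes next, bond orders are Wiberg bond orders in the IAO basis, at B3LYP-D3(BJ)/def2-SVP. Across the pair, the calculation finds that the two members are about the same in the N2-C8 distance, the mean share of their change in bond order that the two forming and breaking bonds have made and the synchronicity, all at the transition state. As for the place along the path, the transition state is central in both members. Where does each step end? The calculation finds that the reaction energy in electronic energy between the minima at the two ends of the path at ωB97M-V/def2-TZVP//B3LYP-D3(BJ)/def2-SVP in the gas phase for the methyl member, 25.8 kcal/mol, is lower than that for the amino member, 33.1 kcal/mol.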